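`C/[N:4]=[N+:5](\C)[N-:3]C(=O)C(F)(F)F.Br[C:9]#[CH:7]>>C[N:4]1[N:5](C)[N:3](C(=O)C(F)(F)F)[C:9](Br)=[CH:7]1`

`C/[N:4]=[N+:5](\C)[N-:3]c1cccc(F)c1.Br[C:9]#[CH:7]>>C[N:4]1[N:5](C)[N:3](c2cccc(F)c2)[C:9](Br)=[CH:7]1`

The two reactions shown share their class: either one, taken from left to right as drawn, is a 1,3-dipolar cycloaddition of an azimine to an alkyne.

Both reactions use the same alkyne, with bromine on C9 and hydrogen on C7. On each left-hand side it stands beside a chain of three nitrogens, N4, N5 and N3, with a methyl group on N4 and another on N5. N4 is double-bonded to N5, N5 carries a formal plus charge and N3 a formal minus charge. Each right-hand side is a single molecule built around a ring of five atoms: N4, N5, N3, C9 and C7. That ring has two bonds that the left-hand side lacks: N4-C7 forms and N3-C9 forms. No bond breaks as drawn. N4-N5 drops to a single bond, C7-C9 is triple on the left and double on the right, and the formal charges on N5 and N3 are gone.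

The one group that changes is the group on N3. In the trifluoroacetyl member, its carbonyl carbon is bonded to N3, and that carbon carries a trifluoromethyl group. In the 3-fluorophenyl member, a ring carbon of the benzene ring is bonded to N3, and the fluorine stands meta to that carbon, further off. On the left, each group sits on the negatively charged end of the chain. On the right, each sits on the ring nitrogen that carries the new bond to C9, so it stands directly on an atom whose bonds change.

The reaction energies compared are electronic ones, for the gas phase; reactants and products keep the structures optimised at B3LYP-D3(BJ)/def2-SVP, at whichever level their energy is computed; two reaction energies within 1.0 kcal/mol of each other are too close to call; otherwise the more negative one is named as the lower; for both members the reaction energy is taken between the separate, relaxed molecules of the two sides, right-hand side less left-hand side.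

At B3LYP-D3(BJ)/def2-SVP the trifluoroacetyl member shows a reaction energy of -65.5 kcal/mol, the 3-fluorophenyl member one of -58.8 kcal/mol, so that the trifluoroacetyl member lies 6.7 kcal/mol lower.

At B3LYP-D3(BJ)/def2-TZVP, -55.0 kcal/mol is computed as the reaction energy of the trifluoroacetyl member, -51.5 kcal/mol as that of the 3-fluorophenyl member: a difference of 3.5 kcal/mol, and the trifluoroacetyl member lies lower.

The difference, the 3-fluorophenyl member's reaction energy less the trifluoroacetyl member's, is itself a reaction energy: that of a formal exchange, the 3-fluorophenyl member's reaction run forwards and the trifluoroacetyl member's run backwards.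

As the level changes, the trifluoroacetyl member's reaction energy shifts by +10.5 kcal/mol, the 3-fluorophenyl member's by +7.3 kcal/mol; that takes the difference from +6.7 kcal/mol to +3.5 kcal/mol: a change of 3.2 kcal/mol.

Within the class (570 counted pairs from 377 reactions), the median shift of a reaction energy is 9.5 kcal/mol in size, the median change of a difference 1.1 kcal/mol; eight in ten differences change by 1.8 kcal/mol or less; of 447 pairs with a lower member at B3LYP-D3(BJ)/def2-SVP, that member is still the lower at B3LYP-D3(BJ)/def2-TZVP in 411, the other one in none, and the call is too close in 36; this pair is part of that count.

Looking ahead to the next pair of this class, the difference at B3LYP-D3(BJ)/def2-SVP is kept as the estimate at B3LYP-D3(BJ)/def2-TZVP, with 1.8 kcal/mol either way covering eight cases out of ten; the ranking is kept in 411 of 447 ranked pairs; single reaction energies are shifted at least twice as much, 9.5 kcal/mol against 1.1 kcal/mol in the median; the counts compare one setting with the other and give no verdict on either level.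

Carried over unchanged, this pair's difference would be off by 3.2 kcal/mol, outside the 1.8 kcal/mol allowed; at B3LYP-D3(BJ)/def2-SVP as at B3LYP-D3(BJ)/def2-TZVP, the lower reaction energy belongs to the trifluoroacetyl member.

How often such an estimate holds was counted on some computed cases of the class; for further cases it may hold less often.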